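The forecaster thought at once of a methyl group handed from one end of an amide to the other. The reactant is `CNC(=O)C=O` and the product is `[H]/N=C(\C=O)OC`; with labels the step reads `O=C[C:5](=[O:3])[NH:8][CH3:7]>>[H]/[N:8]=[C:5](\C=O)[O:3][CH3:7]`. As drawn, the methyl carbon C7 sits on the nitrogen N8 in the reactant and on the oxygen O3 in the product. So C7-N8 breaks and C7-O3 forms. N8 and O3 are both bonded to C5, so the four reacting atoms make a four-membered ring at the saddle point. In the drawn structures N8-C5 rises to a double bond, and C5-O3 drops to a single bond. The formyl group on C5 is the same on both sides.

The forecaster reasoned that C7 would have to hold on to N8 and O3 at once while these two atoms stand only one atom apart. It reasoned that a saturated carbon would have no lone pair to ease such a shift. The forecaster pictured a methyl cation bridging an amidate-like fragment, and it expected both partial bonds to be long and roughly equal. The forecaster judged such carbon shifts to be among the costliest rearrangements of a neutral molecule, so it expected a very high barrier. In the forecaster's view the formyl group would do nothing useful for the methyl shift. The forecaster held that the bridging geometry should force the two partial bonds to similar lengths, so it expected a balanced, central transition state.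

Now the geometry of the saddle point. In the reactant the calculation gives C7-N8 measuring 1.44 Å in the reactant as the data set optimised it, and in the product it gives C7-O3 measuring 1.42 Å in the product as the data set optimised it. The saddle point shows lengths of 2.06 Å for C7-O3 and 2.14 Å for C7-N8 at the transition state. The vibrational analysis there gives a single imaginary frequency of 754i cm-1.

For the electronic side of the picture, charges are IAO charges and bond orders are Wiberg bond orders in the IAO basis, at B3LYP-D3(BJ)/def2-SVP on the data set's geometries. The calculation gives C7-O3 with a bond order of 0.41 at the transition state and C7-N8 with a bond order of 0.43. The two bonds inside the amide unit appear as N8-C5 with a bond order of 1.58 and C5-O3 with a bond order of 1.36. On how far each of the methyl bonds has come: C7-O3 has made 43% of its change in bond order, and C7-N8 has made 58% of its change in bond order. On the pair as a whole, the two forming and breaking bonds have made 51% of their change in bond order on average. The charges on the methyl carbon come out as -0.29 e on C7 in the reactant as the data set optimised it and -0.20 e on C7 at the transition state. For the nitrogen the calculation gives -0.30 e on N8 in the reactant as the data set optimised it and -0.46 e on N8 at the transition state.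

The remaining question is what the step costs. Here energies are given in electronic energy at ωB97X-D3/def2-TZVP in the gas phase, unless something else is named, and a barrier is counted from the reactant as the data set optimised it. The energies at ωB97X-D3/def2-TZVP are those of the data set of Grambow, Pattanaik and Green; the set checked that the motion of the imaginary mode fits the bonds that change and reports no path followed down from the saddle point; bond orders, charges and any energy named at B3LYP-D3(BJ)/def2-SVP are ours, on the data set's geometries. For the forward direction the calculation gives a barrier of 80.3 kcal/mol in electronic energy at ωB97X-D3/def2-TZVP in the gas phase (above the reactant as the data set optimised it). Between amide and imidate it gives a reaction energy of 19.7 kcal/mol in electronic energy at ωB97X-D3/def2-TZVP in the gas phase (between the two sides as the data set optimised them). For the way back it gives a reverse barrier of 60.6 kcal/mol in electronic energy at ωB97X-D3/def2-TZVP in the gas phase (above the product as the data set optimised it).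

Now the guesses, one at a time. On the height of the climb, the blind forecast of 62.0 kcal/mol for the barrier in electronic energy at ωB97X-D3/def2-TZVP in the gas phase (above the reactant as the data set optimised it) came out 18.3 kcal/mol too low. On the new bond to oxygen, the blind forecast of 2.00 Å for C7-O3 at the transition state came out 0.06 Å too short, which counts as a hit. On the bond to nitrogen, the forecast of 2.05 Å for C7-N8 came out 0.09 Å too short, which counts as a hit. On the look of the saddle point, the blind forecast that the transition state would be central holds: this is a central transition state.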